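Look at the drawing and start with what sits on and next to the reacting atoms: `C[N+:6](C)([O-:7])[CH2:3]/[CH:1]=[CH:4]/c1cccc(F)c1>>C[N:6](C)[O:7][C@@H:4](c1cccc(F)c1)[CH:1]=[CH2:3]`. The step drawn here, read from left to right, is a [2,3]-Meisenheimer rearrangement of an allylic amine oxide.

What do you have on the left? Five atoms carry labels: N6, O7, C3, C1 and C4. N6 bears two methyl groups, the oxygen O7 and the methylene carbon C3, and it has a formal positive charge as drawn. O7 is bonded to N6 alone and has a formal negative charge. C3 has two hydrogens and links N6 to C1. C1 has one hydrogen and a double bond to C4, and that double bond is drawn trans. And C4? It carries one hydrogen and a phenyl ring, and the ring has a fluorine at the meta position with respect to C4.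

Which bonds change? Read them off the labels. C4-O7 forms, which joins the oxygen to the carbon that bears the aryl ring. C3-N6 breaks, which takes the methylene carbon off the nitrogen. C1-C3 rises to a double bond. C4-C1 drops to a single bond. What stays in place? The two methyl groups stay on N6, N6 and O7 stay bonded to each other, and the aryl ring stays on C4.

What is new in the product? The double bond now ends in the methylene carbon C3, and C4 is a stereocentre, drawn with one configuration, that bears an oxygen substituent. The formal charges of the left-hand side are gone, and N6 is a neutral nitrogen.

B3LYP-D3(BJ)/def2-SVP, gas phase, for energies, geometries and harmonic frequencies alike; in this class one molecule passes through the saddle point, and both barriers count from the reactant at its lowest located minimum. Vibrations keep half a quantum each even at absolute zero: the zero-point energy; its change on the way to the saddle point goes into the barrier. 9.2 kcal/mol in electronic energy, 7.5 kcal/mol with zero-point energy: a correction of -1.7 kcal/mol. In the 33 reactions counted for this class the median correction is -1.5 kcal/mol, four in five from -1.7 kcal/mol to -0.9 kcal/mol. A margin of 0.6 kcal/mol around the electronic barrier less 1.5 kcal/mol took in at least four in five of these reactions: keep it for a further reaction. Here: 7.7 kcal/mol with the median correction, 7.5 kcal/mol by the calculation: 0.2 kcal/mol apart, inside the margin. B3LYP-D3(BJ)/def2-SVP puts this step's electronic barrier too low: on the same geometries ωB97M-V/def2-TZVP gives 20.4 kcal/mol.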